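The forecaster saw the drawn structures and the bonds that change, and it saw no number of the calculation. The reactant is `[H]/N=[CH:1]/[N:8]=[C:7](C)C` and the product is `C[CH:7](C)[N:8]=[C:1]=N`. In the reactant, C1 carries H1 and two nitrogen atoms, one of them the bridging atom N8, while N8 is joined by a double bond to C7, which bears two methyl groups. In the product, the former H1 sits on C7, and C1 stands between two nitrogen atoms as the centre of a cumulated pair of double bonds. C7-H1 forms and C1-H1 breaks in the same step; C1-N8 rises to a double bond and C7-N8 drops to a single bond. The hydrogen crosses N8 from one carbon to the other, and at the transition state the reacting atoms form a ring of four atoms. The drawings leave open how high the barrier stands, how long the two partial bonds to H1 are, and where on the path the transition state lies.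

The forecaster judged a hydrogen migration across four centres to be intrinsically costly. It reasoned that two carbons held apart by the nitrogen bridge would share the hydrogen through long partial bonds, with poor bonding at the hydrogen. The forecaster assumed that the transfer would have hydride-like character toward the electrophilic imine carbon C7. It expected the nitrogen lone pairs at C1 to stabilise the developing electron deficiency there. The barrier should therefore lie in the range of forbidden-like shifts softened by heteroatom participation. The forecaster thought that exchanging two conjugated carbon-nitrogen double bonds for a cumulated pair and a new carbon-hydrogen bond would be close to thermoneutral or mildly exothermic. The forecaster concluded that such a weak driving force would put the transition state near the middle of the path, with the hydrogen roughly equidistant from both carbons. It expected the breaking C1-H1 to be a little shorter than the forming C7-H1 at the more substituted carbon.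

The energies come next. The level is M06-2X/def2-TZVP//B3LYP-D3(BJ)/def2-SVP in the gas phase and the energies are given in electronic energy, unless something else is named; a barrier is counted from the minimum at the reactant end of the path. In the calculation, the path has a single stage. The overall shift carries a -3.8 kcal/mol reaction energy in electronic energy between the minima at the two ends of the path at M06-2X/def2-TZVP//B3LYP-D3(BJ)/def2-SVP in the gas phase. The climb to the transition state comes out as a barrier of 73.8 kcal/mol in electronic energy above the minimum at the reactant end of the path at M06-2X/def2-TZVP//B3LYP-D3(BJ)/def2-SVP in the gas phase. The blind forecast of 57.0 kcal/mol for the barrier in electronic energy above the minimum at the reactant end of the path at M06-2X/def2-TZVP//B3LYP-D3(BJ)/def2-SVP in the gas phase was 16.8 kcal/mol too low.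

The partial bonds to H1 are the next question. The migrating hydrogen is bound with C1-H1 at 1.11 Å at the reactant end of the path, and the optimised structure shows C1-H1 at 1.33 Å at the transition state. The forecast of 1.38 Å for C1-H1 was 0.05 Å too long, which counts as a hit. On the side of the other carbon, the same structure has C7-H1 at 1.61 Å. The forecast of 1.46 Å for C7-H1 was 0.15 Å too short. The path ends with C7-H1 at 1.11 Å at the product end of the path.

How far the bonds have changed remains to be seen. The bond orders are of Wiberg's kind, in the IAO basis and the charges are IAO charges, at B3LYP-D3(BJ)/def2-SVP. The hydrogen is bound through a bond order of 0.30 for C7-H1 at the transition state and a bond order of 0.54 for C1-H1. Along the nitrogen bridge stand a bond order of 1.47 for C1-N8 and a bond order of 1.16 for C7-N8. On the atoms, H1 carries 0.11 e on H1 at the reactant end of the path and 0.01 e on H1 at the transition state. C1 shows 0.13 e on C1 at the reactant end of the path and 0.23 e on C1 at the transition state. C7 has 0.22 e on C7 at the reactant end of the path and 0.29 e on C7 at the transition state. C7-H1 stands at 31% of its change in bond order, and C1-H1 stands at 42% of its change in bond order. The two forming and breaking bonds have made 36% of their change in bond order on average. Concerning where this structure lies on the path, the blind forecast that the transition state would be central does not hold: the transition state is early.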